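A: Read from the methyl end of the ketone, along to the iridium hydride: `C[C@@H](Sc1ccc(Cl)cc1)[C:2](c1ccccc1)=[O:6].[IrH+:5]<-1<-2<-3<-45(<-[NH2:7]CC[N:4]5S(c5ccc(cc5)C)(=O)=O)<-[c]5([c-]4(C)[c]1([c]3([c]52C)C)C)C>>C[C@@H](Sc1ccc(Cl)cc1)[C@H:2](c1ccccc1)[OH:6].[Ir+:5]<-1<-2<-3<-45([N:4](S(=O)(=O)c6ccc(cc6)C)CC[NH:7]5)<-[c]5([c-]4([c]3(C)[c]2([c]15C)C)C)C`

B: That methyl sits on a stereogenic carbon, which also carries a sulfur with a para-chlorophenyl ring.

A: Then comes C2, bonded to that carbon, to a phenyl ring and to O6, and the ketone ends there. What does the second molecule hold?

B: Ir5 carries H5, and N7, bonded to Ir5, carries H7. The ligands of Ir5 at the start include pentamethylcyclopentadienyl and a tosylated ethylenediamine.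

A: What happens here is the reduction of a carbonyl group by an iridium hydride and the amine bound beside it.

B: In the drawing C2-H5 and O6-H7 form, and Ir5-H5 and N7-H7 break. The whole is neutral, as the charges drawn on the metal and on its ring cancel.

A: The source of the energies and geometries is OrbMol v2, a neural network potential.

B: The two molecules form one complex at the start and at the end.

A: This is a single step of the cycle, from a complex treated as formed.

B: Then let us hear the forecast.

A: The forecaster saw the structures, the type of step, the method and a remark on the start, and no number. The forecaster reasoned that the electron-rich methylated ring pushed density onto iridium, making H5 a good hydride donor, while the tosyl group left N4 a weak donor and attachment to the metal made H7 acidic. It pictured one concerted, asynchronous outer-sphere transfer around a cyclic array, with H5 moving first as the hydrogen bond from N7-H7 to O6 tightened, and H7 following late, perhaps after the saddle point. It took C2 to be activated by the neighbouring carbon bearing sulfur and by the phenyl group, and thought the aryl thioether, despite its bulk, might gain a favourable contact with the methylated ring. Counting from a hydrogen-bonded minimum, with the transfer assisted, it looked for a modest climb. It set the new carbon-hydrogen and oxygen-hydrogen bonds against the cost of an unsaturated amido complex, which donation from N7 and a retained alcohol hydrogen bond would ease, and settled on a step just uphill. In words it placed H5 in the transition structure still nearer to iridium than to carbon, though its own guessed lengths put H5 nearer to carbon.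

B: Now for the calculation. OrbMol v2 was fitted to ωB97M-V/def2-TZVPD, and a small network trained at that level on like steps corrected its electronic energies. The electronic energies hold no zero-point energy, while a hydrogen moves in this step. Gas-phase electronic energy is meant, counted from the starting minimum. The step demands a climb of 22.4 kcal/mol to the saddle point. Only one starting conformer and arrangement of the partners was followed.

A: On the barrier the forecaster offered 9.0 kcal/mol, which is 13.4 kcal/mol too low. And the overall energy?

B: Counted from the start, the final form is 7.1 kcal/mol higher. For the end minus the start the forecast came to 1.0 kcal/mol, 6.1 kcal/mol too low. The end complex faces a barrier that comes to 15.3 kcal/mol for the way back.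

A: Where do the hydrogens stand at the top?

B: The hydride still bridges metal and carbon at the saddle point, nearer to carbon, while the proton is on the move. At the start Ir5-H5 is 1.59 Å, at the saddle point 1.90 Å. The guess for Ir5-H5 at the saddle point, 1.74 Å, lay 0.16 Å too short. At the transition state C2-H5 is 1.24 Å, at the end 1.10 Å. For C2-H5 at the saddle point the guess came to 1.55 Å, 0.31 Å too long. The angle Ir5-H5-C2 is 154° at the transition state.

A: And H7?

B: N7-H7 is 1.02 Å at the start and 1.18 Å at the transition state. At the end O6-H7 stands at 0.98 Å. No length is given for O6-H7 at the saddle point, where the method is less sure.

A: What happens to the carbonyl?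

B: At the start O6-C2 is 1.22 Å, at the transition state 1.33 Å, at the end 1.42 Å.

A: And the nitrogens on the metal?

B: Ir5-N7 is 2.14 Å at the start, 2.10 Å in the transition state and 1.99 Å at the end. Ir5-N4 goes from 2.14 Å through 2.09 Å at the saddle to 2.01 Å.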